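I have one drawing in front of me, and I start there: `CC(C)(C)[C:4]#[N+:3][N-:5]C.C[C:1]#[C:2]C(F)F>>CC(C)(C)[c:4]1[n:3][n:5](C)[c:1](C)[c:2]1C(F)F`.

At first sight the forecaster thought that both new bonds would form in one transition state. It reasoned that the ring would close directly.

The step drawn here, read from left to right, is a 1,3-dipolar cycloaddition of a nitrile imine to an alkyne.

Partner A is `C[N-:5][N+:3]#[C:4]C(C)(C)C`, which bears N3, C4 and N5, and partner B is `C[C:1]#[C:2]C(F)F`, which bears C1 and C2.

I read the atoms before I go on. C4 carries the tert-butyl group and is triple-bonded to N3 as drawn. N3 bears the formal positive charge. N5 bears the formal negative charge and a methyl group. C1 and C2 are joined by the triple bond. C1 carries a methyl group. C2 carries the difluoromethyl group. C4-C2 forms and N5-C1 forms, so two new bonds join the partners. The product is a ring of five atoms: C4, N3, N5, C1 and C2.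

Now the forecast, step by step. The forecaster expected a strongly exothermic step. It reasoned that the transition state should therefore sit early, with both forming bonds still long.

Next came the question of which contact should be shorter. The forecaster reasoned that C4 was the more nucleophilic end of partner A. It thought that the difluoromethyl group would draw electron density from the alkyne. The forecaster concluded that C4 should be pulled toward C2 first. It expected the tert-butyl group on C4 to stretch that contact somewhat. It also thought that the nitrogen end would be slower to engage. It expected C4-C2 to stay shorter than N5-C1 at the transition state, with a length guessed for each.

The barrier came last in its reasoning. The forecaster judged partner A a reactive dipole and partner B a decent partner. It expected the tert-butyl group and the methyl group on C1 to push the barrier up somewhat. It guessed a single figure for the barrier.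

That is the whole forecast. I commit to an order of my own: lengths, then bonds, then energy. I go to the calculation.

I begin with the contact at carbon. The optimised saddle point has a C4-C2 distance of 2.43 Å at the transition state. The forecast of 2.25 Å for C4-C2 turned out 0.18 Å too short.

I move to the contact at nitrogen. The same structure has an N5-C1 distance of 2.35 Å. The forecast of 2.45 Å for N5-C1 turned out 0.10 Å too long, which counts as a hit. The guess that C4-C2 would be shorter than N5-C1 at the transition state did not hold.

I check the other end of the path. The ring there has a C4-C2 distance of 1.43 Å at the product end of the path and an N5-C1 distance of 1.36 Å.

Next I want bond orders. Charges are IAO charges and bond orders are Wiberg bond orders in the IAO basis, at B3LYP-D3(BJ)/def2-SVP. The saddle point carries C4-C2 with a bond order of 0.20 at the transition state and N5-C1 with a bond order of 0.20. Inside the partners I note N3-N5 with a bond order of 1.45, C4-N3 with a bond order of 2.10 and C2-C1 with a bond order of 2.54.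

How far have the forming bonds come? The two forming bonds have made 16% of their change in bond order on average. At the transition state, N5-C1 and C4-C2 are about equally far along. I write down a synchronicity of 0.98 at the transition state. Between the partners, partner A has given up 0.09 e of charge at the transition state, and partner B has taken up 0.09 e of charge at the transition state.

What does the whole path look like? The path runs in one stage, and along the path N5-C1 and C4-C2 change together.

Where does the saddle point sit on that path? The blind forecast that the transition state would be early holds: this is an early transition state.

One quantity remains, the energy. Unless something else is named, an energy here is an electronic energy with zero-point energy at ωB97M-V/def2-TZVP on geometries from B3LYP-D3(BJ)/def2-SVP in the gas phase and a barrier is counted from the complex of the two partners. The whole step comes out at a reaction energy of -102.7 kcal/mol in electronic energy with zero-point energy between the minima at the two ends of the path at ωB97M-V/def2-TZVP//B3LYP-D3(BJ)/def2-SVP in the gas phase.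

I want the climb from more than one method before I commit to it. One set of structures, the saddle point and the minima on both sides as optimised at B3LYP-D3(BJ)/def2-SVP, gives a barrier in electronic energy with zero-point energy above the complex of the two partners in the gas phase of 9.9 kcal/mol at B3LYP-D3(BJ)/def2-SVP, 11.7 kcal/mol at B3LYP/6-31G(d), 11.0 kcal/mol at M06-2X/6-311+G(d,p), 11.9 kcal/mol at ωB97X-D/def2-SVP and 11.1 kcal/mol at ωB97M-V/def2-TZVP.

The blind forecast of 11.0 kcal/mol for the barrier in electronic energy with zero-point energy above the complex of the two partners at ωB97M-V/def2-TZVP//B3LYP-D3(BJ)/def2-SVP in the gas phase turned out 0.1 kcal/mol too low, which counts as a hit.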